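Look first at what is drawn, class, before anything moves. Here is one reactant, `CC/[N:8]=[C:5](\C)[O:9][C:2](=O)CC(=O)OC`. N8 carries an ethyl group and a double bond to C5. C5 carries a methyl group and O9, and O9 is bonded to the carbonyl carbon C2. Now the second reactant, `CC/[N:8]=[C:5](\C)[O:9][C:2](=O)c1ccccc1Cl`. What has changed? One group only: the group on C2, which is (methoxycarbonyl)methyl in one member and 2-chlorophenyl in the other. Where does it sit relative to the reacting atoms? Directly on an atom that both gains and loses a bond. The product of the ester member is `CC[N:8]([C:5](C)=[O:9])[C:2](=O)CC(=O)OC`, and the other member ends the same way. N8-C2 forms and O9-C2 breaks. C5-O9 rises to a double bond, and C5-N8 drops to a single bond.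

What would you expect from the structures alone? The forecaster reasoned that the ester group would pull electron density through the methylene and leave C2 more electrophilic. It reasoned that a saturated carbon would have no conjugation to sacrifice at the carbonyl. For the 2-chlorophenyl member, the ring was expected to conjugate with that carbonyl and to forfeit this at the transition state. The chlorine should win back some electrophilicity, but it would also sit close to the approaching nitrogen. The forecaster concluded that these penalties would outweigh the inductive help, and that the (methoxycarbonyl)methyl member should have the lower barrier by a stated margin.

Unless the sentence names something else, read every energy as electronic energy at ωB97M-V/def2-TZVP on geometries from B3LYP-D3(BJ)/def2-SVP in the gas phase and every barrier as measured from the reactant at its lowest located minimum. On the two barriers: the blind forecast that the (methoxycarbonyl)methyl member would have the lower barrier holds: the barrier in electronic energy above the reactant at its lowest located minimum at ωB97M-V/def2-TZVP//B3LYP-D3(BJ)/def2-SVP in the gas phase for the 2-chlorophenyl member, 17.9 kcal/mol, is higher than that for the (methoxycarbonyl)methyl member, 16.8 kcal/mol. The blind forecast of 2.0 kcal/mol for the gap by which the (methoxycarbonyl)methyl member would lie below the other, both barriers taken in electronic energy above the reactant at its lowest located minimum at ωB97M-V/def2-TZVP//B3LYP-D3(BJ)/def2-SVP in the gas phase, came out 0.9 kcal/mol too large, which counts as a hit. Put as one difference between the members, the barrier in electronic energy above the reactant at its lowest located minimum at ωB97M-V/def2-TZVP//B3LYP-D3(BJ)/def2-SVP in the gas phase of the (methoxycarbonyl)methyl member lies 1.1 kcal/mol below that of the 2-chlorophenyl member.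

Now go to C2 at the saddle point. How long are the two bonds there? The calculation has lengths of 1.86 Å for N8-C2 and 1.68 Å for O9-C2 at the transition state of the (methoxycarbonyl)methyl member. In the other member you find lengths of 1.86 Å for N8-C2 and 1.72 Å for O9-C2 at the transition state of the 2-chlorophenyl member. Set the breaking bond of each side by side: O9-C2 at the transition state of the (methoxycarbonyl)methyl member, 1.68 Å, is shorter than that bond at the transition state of the 2-chlorophenyl member, 1.72 Å.

How far has each bond come? By bond order is meant the Wiberg bond order in the IAO basis, at B3LYP-D3(BJ)/def2-SVP. The two members are about the same in the N8-C2 distance, the share of its change in bond order that N8-C2 has made and the share of its change in bond order that O9-C2 has made, all at the transition state. Within the ester member, at the transition state of the (methoxycarbonyl)methyl member, O9-C2 and N8-C2 are about equally far along. And where on the path does the saddle point stand? The transition state is central in both members.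

Where does the step end? The reaction energy in electronic energy between the reactant and the product, each at its lowest located minimum at ωB97M-V/def2-TZVP//B3LYP-D3(BJ)/def2-SVP in the gas phase for the (methoxycarbonyl)methyl member, -20.1 kcal/mol, is lower than that for the 2-chlorophenyl member, -17.8 kcal/mol.

Finally, compare the barriers from the geometry step: the barrier in electronic energy above the reactant at its lowest located minimum at B3LYP-D3(BJ)/def2-SVP in the gas phase for the 2-chlorophenyl member, 16.4 kcal/mol, and that for the (methoxycarbonyl)methyl member, 16.5 kcal/mol, are about the same.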